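Which bonds have to be made, and which broken, between the labelled atoms of this reaction: `CC(C)(C)[N+:1](=[CH2:2])[O-:6].N#C[C:7]#[C:4]C#N>>CC(C)(C)[N:1]1[CH2:2][C:7](C#N)=[C:4](C#N)[O:6]1`? The step drawn here, read from left to right, is a 1,3-dipolar cycloaddition of a nitrone to an alkyne. Two bonds have to be made, as you can read straight off the labels: C2-C7 and O6-C4. Does any bond break outright? No: every atom stays joined to its neighbours in its own molecule, and what you see is two multiple bonds giving up order. C2-N1, a double bond in the nitrone, drops to a single bond. C7-C4, a triple bond in the alkyne, drops to a double bond.

What do the reacting atoms carry? In the nitrone, N1 bears a tert-butyl group and a formal positive charge, O6 bears a formal negative charge, and C2 is a methylene end with its two hydrogens. N1-O6 is drawn as a single bond on both sides of the arrow. In the alkyne, C7 and C4 each carry one cyano group. Which end meets which, then? Both alkyne carbons bear the same group, and the labels tell you that C7 goes to the methylene carbon C2 and C4 goes to O6.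

At the saddle point the reacting atoms N1, C2, C7, C4 and O6 form a ring of five atoms. What is new in the product? A neutral ring closed through those atoms: C2 is now a methylene joined to N1 and C7, and C4 bears O6 and its cyano group. Electronic energies in the gas phase, barriers from the complex of the two partners; both levels on geometries from B3LYP-D3(BJ)/def2-SVP. The two molecules first bind to a complex that lies 9.1 kcal/mol below them at B3LYP-D3(BJ)/def2-SVP; from the separated molecules the saddle point stands at 0.1 kcal/mol: the barriers here count from the complex, where the climb starts. The depth of the complex is no sharp number here: in a double-zeta basis close partners borrow each other's basis functions, and that lowers both the complex and the transition state by a few kcal/mol against the separated molecules. From B3LYP-D3(BJ)/def2-SVP to ωB97M-V/def2-TZVP this step's barrier goes from 9.2 kcal/mol to 9.9 kcal/mol: by +0.7 kcal/mol. Of its class 230 steps are computed alike: for them that move has a median of +2.4 kcal/mol, and eight of ten lie between +0.8 kcal/mol and +3.4 kcal/mol: this step lies under the lower end of that span. A next step of this class computed alike: its barrier at B3LYP-D3(BJ)/def2-SVP plus the class's median, give or take 1.6 kcal/mol, is what to expect at ωB97M-V/def2-TZVP: it held in eight of ten or more of these steps. On this step itself 9.2 kcal/mol with the median added gives 11.6 kcal/mol, 1.7 kcal/mol from the 9.9 kcal/mol at ωB97M-V/def2-TZVP: outside that allowance; without the median added the miss is 0.7 kcal/mol; this step is itself among the 230 steps counted.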